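Start with the reaction as drawn, `Clc1cccc([N+:3]([CH-:7][CH:1]=[CH2:8])=[CH2:2])c1>>Clc1cccc([N:3]2[CH:7]=[CH:1][CH2:8][CH2:2]2)c1`, and ask what sits on the reacting atoms. What does N3 carry? It carries a benzene ring, bonded through one ring carbon, and that ring has a chlorine meta to N3. This aryl group is the one substituent in the molecule: every other position along the reacting chain bears hydrogen.

The step drawn here, read from left to right, is a 1,5-electrocyclisation of a C-vinyl azomethine ylide.

Now read the reactant along its chain. C2 is a methylene end, double-bonded to N3, and N3 bears the formal positive charge. From N3 a single bond runs to C7, a carbon with one hydrogen and the formal negative charge. C7 is singly bonded to C1, which also has one hydrogen, and C1 is double-bonded to C8, another methylene end. So you have an open chain of five atoms, C2, N3, C7, C1 and C8, with a methylene group at each end.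

Which bonds change? The two ends meet: C2-C8 forms, a new carbon-carbon single bond. N3-C2 drops to a single bond. C7-C1 rises to a double bond. C1-C8 drops to a single bond. Does anything happen to the aryl group? As drawn, it stays on N3 and its chlorine stays in place.

What is new in the product? A five-membered ring of N3, C7, C1, C8 and C2, with its one double bond between C7 and C1. N3 is now a neutral nitrogen with three single bonds, and C2 and C8 are ring methylene groups.

Counted from the reactant at its lowest located minimum: electronic energies, gas phase, geometries from B3LYP-D3(BJ)/def2-SVP throughout. The barrier of this step: 8.7 kcal/mol at B3LYP-D3(BJ)/def2-SVP; 9.2 kcal/mol at B3LYP-D3(BJ)/def2-TZVP; the move, +0.5 kcal/mol. Its class, 93 steps computed alike, has a median of +0.5 kcal/mol for that change, with eight of ten from +0.3 kcal/mol to +1.0 kcal/mol: this step lies inside that span. A small median move, +0.5 kcal/mol: what counts on a next step of this class computed alike is the allowance, 0.5 kcal/mol around the barrier at B3LYP-D3(BJ)/def2-SVP with the median added: it held in eight of ten or more of these steps. For this step too the sum came within the allowance: 9.2 kcal/mol, 0.0 kcal/mol from its barrier at B3LYP-D3(BJ)/def2-TZVP; taken as it is, the barrier at B3LYP-D3(BJ)/def2-SVP misses that at B3LYP-D3(BJ)/def2-TZVP by 0.5 kcal/mol; this step is itself among the 93 steps counted.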